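Here is the step on our board: `C1COC([CH2:11]/[CH:1]=[CH:6]\[CH:5]=[CH:8]/[CH:9]=[CH2:4])O1>>C1COC(/[CH:11]=[CH:1]/[CH:6]=[CH:5]\[CH:8]=[CH:9]/[CH3:4])O1` Both structures carry a five-membered ring with two oxygens. On the left, the ring carbon between those oxygens is bonded to C11, a methylene carbon, and C11 is bonded to C1. From C1 the chain runs on through three double bonds, C1-C6, C5-C8 and C9-C4, and it ends in a methylene end at C4. On the right, C4 is a methyl end, and C11 still carries the ring.

Let us walk through the bonds. The H11-C11 bond breaks and the H11-C4 bond forms. C1-C6, C5-C8 and C9-C4 each drop to a single bond. C11-C1, C6-C5 and C8-C9 each rise to a double bond.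

The step drawn here, read from left to right, is a [1,7]-sigmatropic hydrogen shift.

Now, what do we mean when we say "the barrier" of this one saddle point? How high is it? How far does the number travel when we keep the geometries and change only the level? And what happens to it in a continuum medium?

We begin by fixing our convention: what follows is electronic energy at ωB97M-V/def2-TZVP on geometries from B3LYP-D3(BJ)/def2-SVP in the gas phase wherever nothing else is named, with each barrier counted from the reactant at its lowest located minimum. The passage of H11 from C11 to C4 carries a barrier in electronic energy above the reactant at its lowest located minimum at ωB97M-V/def2-TZVP//B3LYP-D3(BJ)/def2-SVP in the gas phase that comes to 28.4 kcal/mol.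

Next we hold the geometries still and write the levels in one row. Side by side, the barrier in electronic energy above the reactant at its lowest located minimum in the gas phase, always with the saddle point and the minima on both sides as optimised at B3LYP-D3(BJ)/def2-SVP, comes to 22.8 kcal/mol at B3LYP-D3(BJ)/def2-SVP, 27.4 kcal/mol at M06-2X/def2-TZVP, 24.9 kcal/mol at ωB97X-D/def2-SVP, 26.3 kcal/mol at ωB97X-D/def2-TZVP and 28.4 kcal/mol at ωB97M-V/def2-TZVP.

Let us take the row against the level that supplied the geometries, one entry at a time. Going from B3LYP-D3(BJ)/def2-SVP to ωB97X-D/def2-SVP//B3LYP-D3(BJ)/def2-SVP, in electronic energy in the gas phase, raises the barrier, counted from the reactant at its lowest located minimum, by 2.1 kcal/mol. On the next line of the board, going from B3LYP-D3(BJ)/def2-SVP to ωB97X-D/def2-TZVP//B3LYP-D3(BJ)/def2-SVP, in electronic energy in the gas phase, raises the barrier, counted from the reactant at its lowest located minimum, by 3.5 kcal/mol. Beside these two stands a third comparison, in which going from B3LYP-D3(BJ)/def2-SVP to M06-2X/def2-TZVP//B3LYP-D3(BJ)/def2-SVP, in electronic energy in the gas phase, raises the barrier, counted from the reactant at its lowest located minimum, by 4.6 kcal/mol.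

We turn to the continuum media now, one pair of models at a time. In the pair we write down here, going from the gas phase to a conductor-like polarizable continuum model of acetonitrile at B3LYP-D3(BJ)/def2-SVP, in electronic energy, moves the barrier, counted from the reactant at its lowest located minimum, by 0.4 kcal/mol, which counts as about the same, and going from the gas phase to the SMD (solvation model based on density) continuum model of acetonitrile at B3LYP-D3(BJ)/def2-SVP, in electronic energy, moves the barrier, counted from the reactant at its lowest located minimum, by 0.5 kcal/mol, which counts as about the same. In the second pair, going from the gas phase to a conductor-like polarizable continuum model of toluene at B3LYP-D3(BJ)/def2-SVP, in electronic energy, moves the barrier, counted from the reactant at its lowest located minimum, by 0.2 kcal/mol, which counts as about the same, and going from the gas phase to the SMD (solvation model based on density) continuum model of toluene at B3LYP-D3(BJ)/def2-SVP, in electronic energy, moves the barrier, counted from the reactant at its lowest located minimum, by 0.4 kcal/mol, which counts as about the same.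

Where does the step lead, once the former H11 sits on C4?

The step shows a -3.2 kcal/mol reaction energy in electronic energy between the minima at the two ends of the path at B3LYP-D3(BJ)/def2-SVP in the gas phase.

The step has a -2.2 kcal/mol reaction energy in electronic energy between the minima at the two ends of the path at ωB97M-V/def2-TZVP//B3LYP-D3(BJ)/def2-SVP in the gas phase.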